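The nitrone `C/[N+:4]([O-:7])=[CH:1]/c1ccccc1F` has a phenyl ring on C1, with a fluorine on the ring carbon next to the point of attachment, and C1 also bears one hydrogen. N4 bears a methyl group and carries the formal positive charge, while O7 has no substituent and carries the formal negative charge. The partner is propyne, `C[C:8]#[CH:2]`. Its terminal carbon, C2, bears one hydrogen, and its inner carbon, C8, bears a methyl group.

As drawn, the two molecules join at both ends of the nitrone's three-atom unit of C1, N4 and O7. The new bond C1-C2 forms between the nitrone carbon and the terminal alkyne carbon. The new bond O7-C8 forms between the nitrone oxygen and the inner alkyne carbon. C1-N4 drops to a single bond, and C2-C8, a triple bond in propyne, is drawn as a double bond in the product.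

The product is the dihydroisoxazole `C[N:4]1[O:7][C:8](C)=[CH:2][C@@H:1]1c1ccccc1F`, a neutral molecule with no formal charges. It contains a ring of five atoms. Going round this ring, the sequence is N4, O7, C8, C2, C1 and back to N4. The methyl group of the nitrone stays on N4, now a ring nitrogen. The methyl group of propyne stays on C8, which is bonded to the ring oxygen O7 and is one end of the ring double bond. C2, the other end of that double bond, keeps its hydrogen. The fluorinated phenyl ring stays on C1, which lies between N4 and C2, keeps its hydrogen and is drawn as a stereocentre. O7 thus stands between the two ring atoms that carry methyl groups.

As drawn, this reaction is a 1,3-dipolar cycloaddition of a nitrone to an alkyne; a card of that class is counted over 34 such reactions that we have computed ourselves, each with a path that joins its two ends; all of them vary in the group on the nitrone's carbon and in the group on the triple bond. At ωB97M-V/def2-TZVP//B3LYP-D3(BJ)/def2-SVP in the gas phase, all energies are electronic; a barrier counts from the separated molecules. On the card the middle eight tenths of the barriers run from 8.3 kcal/mol to 14.9 kcal/mol, around a median of 10.7 kcal/mol. As an estimate for a member left out, the median of the others has a mean absolute error of 1.8 kcal/mol; for 65% of the members it lies within two kcal/mol. The card's estimate for this reaction, made without it, comes to 10.7 kcal/mol. The barrier from the calculation itself is 15.4 kcal/mol. This barrier lies over the upper end of the span in which eight of ten of the card's barriers lie. The estimate is 4.7 kcal/mol too low; this miss is larger than the card's mean error, 1.8 kcal/mol. At the saddle point, for C1-C2 the card's middle eight tenths run from 2.05 Å to 2.23 Å, the card's estimate is 2.17 Å, the calculated length 2.16 Å; for O7-C8 the card's middle eight tenths run from 2.03 Å to 2.27 Å, the card's estimate is 2.11 Å, the calculated length 2.12 Å. Judged by how far the bond changes have come, the transition state is early.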